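Look at the step as drawn: `N/[N:1]=[N:4]/[CH2:9][C:8](N)=O>>N[N:1]([N:4]=[CH2:9])[C:8](N)=O`. A class here gathers steps in which the same bonds change; in this step a carbon-nitrogen bond forms, a carbon-carbon bond breaks, a carbon-nitrogen single bond becomes a double bond and a nitrogen-nitrogen double bond becomes a single bond; its fellow members are steps that start from one molecule, from a public data set, recomputed here. In the steps of one class the same bonds change and the same ones share an atom; the members have at most 10 non-hydrogen atoms.

C8-N1 has to be made and C9-C8 has to be broken; C9-N4 rises to a double bond and N1-N4 drops to a single bond. What are you looking at in the reactant? It is an open chain that starts with an unlabelled amino group on N1. N1 carries a double bond to N4, N4 carries a single bond to C9, and neither N1 nor N4 bears a hydrogen. C9 is a methylene carbon, with two hydrogens, and its remaining bond goes to C8. And C8? It is the carbon of a primary amide: it bears a carbonyl oxygen and a second amino group, unlabelled too. Which nitrogen receives C8? N1, the one that carries the amino group; N4 is the atom between N1 and C9. At the saddle point the reacting atoms C8, C9, N4 and N1 form a ring of four atoms. What is new in the product? C9 is a methylene end, double-bonded to N4, and N1 bears three single bonds: to its amino group, to N4 and to C8. C8 now bears two nitrogens, its own amino group and N1, beside the carbonyl oxygen.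

The two barriers told here count from the minimum at the reactant end of the path; in this class one molecule passes through the saddle point; all at B3LYP-D3(BJ)/def2-SVP, geometries and harmonic frequencies too, as an ideal gas at 298.15 K and 1 atm. The Gibbs free energy of activation is the electronic barrier plus the changes in zero-point energy and thermal enthalpy, plus the entropy term, which is minus the temperature times the change in entropy. This step's barrier goes from 68.9 kcal/mol in electronic energy to 67.0 kcal/mol in free energy: by -1.9 kcal/mol. Four in five of 31 counted steps of the class show a correction from -2.7 kcal/mol to -0.6 kcal/mol, median -1.6 kcal/mol; this step's correction lies inside that range. With 1.6 kcal/mol taken off, the electronic barrier met the barrier in free energy within 1.1 kcal/mol in at least four of five counted steps; the same serves for a further step of the class. For this step the median correction gives 67.3 kcal/mol, the computed barrier 67.0 kcal/mol: a gap of 0.3 kcal/mol, inside the margin.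

How often such an estimate holds was counted on some computed cases of the class; for further cases it may hold less often.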